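Which bonds change, and between which labelled atoms, in `O=[C:1]1[CH2:2][C@:3](c2ccccc2Cl)(C(F)(F)F)[O:4]1>>O=[C:1]=[O:4].FC(F)(F)[C:3](c1ccccc1Cl)=[CH2:2]`? C3 carries two substituents outside the ring: a trifluoromethyl group and a phenyl ring with a chlorine atom at the position ortho to C3. C3 is also the one stereocentre of the reactant as drawn. Its ring neighbours are C2, a methylene carbon with two hydrogens and no other substituent, and O4, the ring oxygen. C1, the carbonyl carbon, is bonded to C2 and O4 and carries an exocyclic oxygen that has no label.

The step drawn here, read from left to right, is a loss of carbon dioxide from a beta-lactone ([2+2] cycloreversion to an alkene).

The reactant has a ring of four atoms, in the sequence C1, C2, C3, O4. Its four ring bonds are C2-C1, C2-C3, C3-O4 and O4-C1, all drawn as single bonds. Two of these break: C2-C1 and C3-O4. They stand opposite each other in the ring, so the molecule comes apart into two fragments, one holding C1 and O4, the other holding C2 and C3. The two remaining ring bonds survive in the products, and each rises to a double bond: O4-C1 in one fragment, C2-C3 in the other. No hydrogen changes place, and no bond forms between atoms that were unbonded in the reactant.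

The new double bonds define the products. In carbon dioxide, C1 bears two double bonds to oxygen, one of them to O4. In the alkene, C2 is a terminal methylene carbon, and C3 bears the trifluoromethyl group and the chlorophenyl ring and is no stereocentre.

B3LYP-D3(BJ)/def2-SVP, gas phase, for energies, geometries and harmonic frequencies alike; in this class one molecule passes through the saddle point, and both barriers count from the reactant at its lowest located minimum. The energy that vibrations keep at absolute zero, the zero-point energy, differs between starting point and saddle point: that difference is added. The barrier goes from 41.3 kcal/mol in electronic energy to 39.2 kcal/mol with zero-point energy: by -2.1 kcal/mol. 170 reactions counted for the class: a median correction of -2.4 kcal/mol, four in five between -2.8 kcal/mol and -2.0 kcal/mol. What to try on a further reaction of the class: take off 2.4 kcal/mol, allow a margin of 0.4 kcal/mol; at least four cases in five stayed inside that. What the median correction gives here, 38.9 kcal/mol, misses the computed 39.2 kcal/mol by 0.3 kcal/mol: inside the margin.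

How often such an estimate holds was counted on some computed cases of the class; for further cases it may hold less often.

This step's electronic barrier is better taken from ωB97M-V/def2-TZVP, which on the same geometries gives 49.4 kcal/mol.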